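Start with what the two molecules carry. In `COC(=O)[CH:7]=[N+:4]=[N-:3]` the carbon C7 bears one hydrogen and a methyl ester group, and it is tied to a chain of two nitrogens, N4 with a formal positive charge in the middle and N3 with a formal negative charge at the end. In `CS[CH:5]=[CH2:6]` the alkene carbon C5 holds a methylthio group, while C6 is a plain methylene end. The product is `COC(=O)[C@@H:7]1[N:4]=[N:3][CH2:6][C@H:5]1SC`, where ester and sulfur groups stand on neighbouring ring carbons.

Reading one drawing against the other, two new bonds are needed. C7-C5 forms, which joins the ester-bearing carbon to the sulfur-bearing carbon. N3-C6 forms, which ties the end nitrogen to the methylene carbon. Along the way C7-N4 drops to a single bond, and C5-C6 drops to a single bond as well. At the saddle point the reacting atoms C7, N4, N3, C6 and C5 form a ring of five atoms, and the ester carbonyl group is s-trans to the C7-N4 bond.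

The saddle point and the minima on both sides were optimised at B3LYP-D3(BJ)/def2-SVP in the gas phase. The other functionals were then applied as single points on those geometries. That leaves a practical reader with a few plain questions. How high is the climb from the two free molecules to the saddle point? How does that number move when only the functional is changed? And what does each functional say about the energy of the ring product against its starting materials?

A word on conventions comes next: what follows is electronic energy at B3LYP-D3(BJ)/def2-SVP in the gas phase wherever nothing else is named, with each barrier counted from the separated molecules.

For the climb, the calculation gives a 14.3 kcal/mol barrier in electronic energy above the separated molecules at B3LYP-D3(BJ)/def2-SVP in the gas phase. Taking the functionals one after another, the same functional stripped of its correction term yields a 22.8 kcal/mol barrier in electronic energy above the separated molecules at B3LYP/def2-SVP//B3LYP-D3(BJ)/def2-SVP in the gas phase. Next the calculation gives an 18.3 kcal/mol barrier in electronic energy above the separated molecules at M06-2X/def2-SVP//B3LYP-D3(BJ)/def2-SVP in the gas phase. The fourth functional gives a 16.1 kcal/mol barrier in electronic energy above the separated molecules at ωB97M-V/def2-SVP//B3LYP-D3(BJ)/def2-SVP in the gas phase.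

Now the energy of ring formation as a whole. At the level of the geometries the calculation finds a reaction energy of -27.4 kcal/mol in electronic energy between the separate, relaxed molecules of the two sides at B3LYP-D3(BJ)/def2-SVP in the gas phase. In the same order as for the climb, the calculation then gives a reaction energy of -19.1 kcal/mol in electronic energy between the separate, relaxed molecules of the two sides at B3LYP/def2-SVP//B3LYP-D3(BJ)/def2-SVP in the gas phase. After that comes a reaction energy of -32.4 kcal/mol in electronic energy between the separate, relaxed molecules of the two sides at M06-2X/def2-SVP//B3LYP-D3(BJ)/def2-SVP in the gas phase. The fourth value found is a reaction energy of -36.9 kcal/mol in electronic energy between the separate, relaxed molecules of the two sides at ωB97M-V/def2-SVP//B3LYP-D3(BJ)/def2-SVP in the gas phase.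

What remains is how each barrier stands against the one at the level of the geometries. According to the calculation, going from B3LYP-D3(BJ)/def2-SVP to B3LYP/def2-SVP//B3LYP-D3(BJ)/def2-SVP, in electronic energy in the gas phase, raises the barrier, counted from the separated molecules, by 8.5 kcal/mol. Likewise, going from B3LYP-D3(BJ)/def2-SVP to M06-2X/def2-SVP//B3LYP-D3(BJ)/def2-SVP, in electronic energy in the gas phase, raises the barrier, counted from the separated molecules, by 4.0 kcal/mol. Finally, going from B3LYP-D3(BJ)/def2-SVP to ωB97M-V/def2-SVP//B3LYP-D3(BJ)/def2-SVP, in electronic energy in the gas phase, raises the barrier, counted from the separated molecules, by 1.7 kcal/mol.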